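Look at the two ends of the chain in `C/[CH:2]=[CH:1]/[CH:4]=[CH:7]\[C:8](c1ccco1)=[C:9]=O>>C[C@H:2]1[CH:1]=[CH:4][CH:7]=[C:8](c2ccco2)[C:9]1=O`. C2 carries a methyl group and one hydrogen. C8 carries a furan ring and sits right next to C9, the ketene carbon, which holds nothing but its oxygen. C2 and C9 are the atoms that have to meet, so the methyl group stands on one reacting atom and the furan ring on the neighbour of the other. The step drawn here, read from left to right, is a six-electron ring closure of a dienylketene to a cyclohexa-2,4-dienone. The product is a six-membered ring ketone.

One bond forms, C9-C2, and no bond breaks as drawn. The rest is a shuffle of double bonds along the chain: C1-C2 drops to a single bond, C4-C1 rises to a double bond, C7-C4 drops to a single bond, C8-C7 rises to a double bond and C9-C8 drops to a single bond. How close do C9 and C2 get at the saddle point? How far has the shuffle gone by then? Does charge move between the two carbons that join? How high is the climb, and where does it end?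

The optimised structure has a C9-C2 distance of 2.24 Å at the transition state, set beside a C9-C2 distance of 1.54 Å at the product end of the path. By bond order is meant the Wiberg bond order in the IAO basis, by charge the IAO charge, at B3LYP-D3(BJ)/def2-SVP. C9-C2 has covered 26% of the way to its product bond order at the transition state, with C9-C2 with a bond order of 0.26. The new double bonds stand at C8-C7 with a bond order of 1.22 and C4-C1 with a bond order of 1.25. The old double bonds carry C1-C2 with a bond order of 1.58, C7-C4 with a bond order of 1.59 and C9-C8 with a bond order of 1.39. The transition state is early, and the path runs in one stage.

The two joining carbons start as C9 with a charge of 0.46 e at the reactant end of the path and C2 with a charge of -0.11 e. Next come C9 with a charge of 0.39 e at the transition state and C2 with a charge of -0.15 e.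

Now the climb. What follows is electronic energy at ωB97M-V/def2-TZVP on geometries from B3LYP-D3(BJ)/def2-SVP in the gas phase wherever nothing else is named, with each barrier counted from the minimum at the reactant end of the path. Keeping the structures of the saddle point and of the minima on both sides as B3LYP-D3(BJ)/def2-SVP gave them, the barrier in electronic energy above the minimum at the reactant end of the path in the gas phase is 5.0 kcal/mol at B3LYP-D3(BJ)/def2-SVP, 6.0 kcal/mol at B3LYP/6-31G(d), 4.1 kcal/mol at PBE0-D3(BJ)/def2-SVP, 9.0 kcal/mol at ωB97X-D/6-311+G(d,p) and 8.8 kcal/mol at ωB97M-V/def2-TZVP. What does a solvent model do to the barrier? Going from the gas phase to the SMD (solvation model based on density) continuum model of acetonitrile at B3LYP-D3(BJ)/def2-SVP, in electronic energy, moves the barrier, counted from the reactant at its lowest located minimum, by 0.4 kcal/mol, which counts as about the same. The step ends at a reaction energy in electronic energy between the minima at the two ends of the path at ωB97M-V/def2-TZVP//B3LYP-D3(BJ)/def2-SVP in the gas phase that comes to -28.0 kcal/mol.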